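The question is which bonds change, and between which atoms, in `C[C:7](=[CH2:9])[CH2:3][S@:2](C)=[N:4]C(=O)c1ccc(F)cc1>>C[C:7]([CH2:9][N:4](C(=O)c1ccc(F)cc1)[S:2]C)=[CH2:3]`. As drawn, from left to right, this step is a [2,3] rearrangement of an allyl sulfilimine to an N-allyl sulfenamide. The bonds to be made and broken are these: C9-N4 forms and C3-S2 breaks. In the reactant, S2 carries three groups: a methyl group, the methylene carbon C3, and N4, to which it is drawn with a double bond. N4 also carries a para-fluorobenzoyl group and holds no hydrogen. C3 is attached to C7, which bears a methyl group and is joined by a double bond to the terminal methylene carbon C9. C9 is the allyl end that becomes attached to N4. Within the allyl unit, C9-C7 drops to a single bond and C7-C3 rises to a double bond, which leaves C3 as the terminal methylene carbon of the product. The sulfur-nitrogen double bond of the reactant is drawn as a single bond in the product. In the product, N4 carries three groups: C9, S2 and the carbonyl carbon of the para-fluorobenzoyl group. S2 has two partners, its methyl carbon and N4. S2 is drawn with a defined configuration in the reactant, and the product is drawn with no stereocentre at S2. The barriers told here are electronic energies, all at B3LYP-D3(BJ)/def2-SVP; every structure stays as optimised in the gas phase; a solvent model changes the energy alone; the zero of every barrier is the reactant at its lowest located minimum. In a conductor-like polarizable continuum model of acetonitrile this step's barrier is 15.7 kcal/mol; in the SMD (solvation model based on density) continuum model of acetonitrile it is 15.3 kcal/mol, a shift of -0.4 kcal/mol with the change of model. Across the 43 steps counted in this class, the shifts centre on a median of -0.7 kcal/mol, with eight of ten inside -0.8 kcal/mol to -0.4 kcal/mol; this step belongs to those counted and lies at the upper edge of that span. Turning to a further step of this class, take 0.7 kcal/mol off the value in the conductor-like model of acetonitrile, and the result estimates that step's barrier in the SMD model of acetonitrile; the margin that goes with the estimate is 0.3 kcal/mol, the farthest that the span runs from its median; the margin tells how well the one model's barrier can stand in for the other's, nothing on either model's accuracy. With this step's own numbers the rule reads 15.7 kcal/mol less 0.7 kcal/mol, or 15.0 kcal/mol; in the SMD model of acetonitrile the calculation finds 15.3 kcal/mol, so that 0.3 kcal/mol lies between the two, inside the margin; without the 0.7 kcal/mol of the rule the gap is 0.4 kcal/mol. On the same geometries the more reliable ωB97M-V/def2-TZVP puts this step's gas-phase barrier 12.2 kcal/mol higher than B3LYP-D3(BJ)/def2-SVP does.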